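Let us put the step on the board and read it from the left: `C=[N:8][C:9](=C)C.C/[N:1]=[CH:3]/N>>C=[N:8][C@@H:3](N)[N:1](C)[C:9](=C)C`. The forecaster pictured a four-center exchange on seeing these structures. It reasoned that the double bond between N1 and C3 would add across the single bond between N8 and C9.

Let us read the drawing with that in mind. Two bonds form, C3-N8 and N1-C9, and C9-N8 breaks. In the drawn product C3 carries N8, N1 carries C9, and N8 and C9 stand apart. Partner A is `C/[N:1]=[CH:3]/N`, which bears N1 and C3, and partner B is `C=[N:8][C:9](=C)C`, which bears N8 and C9. In partner B, N8 carries a methylene end through a double bond, and C9 carries a methyl group and a second methylene end through another double bond. Both of these double bonds stand in the drawn product too. C3 keeps its amino group, and N1 keeps its methyl group.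

The forecaster reasoned that N8 would act as the nucleophile toward C3. It argued that N1 would have to deliver its lone pair to C9, and that this trigonal alkene carbon would be no natural electrophilic site. The forecaster judged the bond between N8 and C9 to be strong. It expected the rupture of that bond to be costly and to receive little compensation until the new bonds were well formed. The forecaster assumed that the amino group and the methyl group would not alter the unfavorable geometry. In the forecaster's view the square arrangement would offer poor orbital overlap. The forecaster therefore expected a barrier well above that of ordinary nucleophilic additions.

For the saddle point, the forecaster expected the bond between N8 and C9 to be stretched and the forming bond between N1 and C9 to stand at a similar, slightly longer distance. Since bond breaking and bond forming would proceed together in a square geometry, the forecaster concluded that the transition state would sit midway between reactant and product.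

We now turn to the calculation. What follows is electronic energy at ωB97M-V/def2-TZVP on geometries from B3LYP-D3(BJ)/def2-SVP in the gas phase wherever nothing else is named, with each barrier counted from the complex of the two partners. The reacting atoms form a ring of four atoms at the saddle point. How long are the contacts there? The optimised structure has an N1-C9 distance of 1.84 Å at the transition state. The forecast of 2.00 Å for N1-C9 was 0.16 Å too long. The bond being broken goes from a C9-N8 distance of 1.41 Å at the reactant end of the path to a C9-N8 distance of 1.55 Å at the transition state. The forecast of 1.95 Å for C9-N8 was 0.40 Å too long. The forming bond between C3 and N8 comes out with a C3-N8 distance of 1.52 Å, against a C3-N8 distance of 1.46 Å at the product end of the path.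

Next come the bond orders. The bond orders are of Wiberg's kind, in the IAO basis and the charges are IAO charges, at B3LYP-D3(BJ)/def2-SVP. The saddle point shows C3-N8 with a bond order of 0.84 at the transition state, N1-C9 with a bond order of 0.52 and C9-N8 with a bond order of 0.78. The bond inside partner A appears as C3-N1 with a bond order of 1.07. Set against the two ends of the path, C3-N8 stands at 86% of its change in bond order, while N1-C9 stands at 52% of its change in bond order and C9-N8 stands at 28% of its change in bond order. On average the three forming and breaking bonds stand at 55% of their change in bond order, and the calculation assigns a synchronicity of 0.72 at the transition state. The blind forecast that the transition state would be central holds: the saddle point is central. Along the path the bonds change in one stage, and along the path N1-C9 lags behind C3-N8. Along the path C3-N8 changes before C9-N8.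

Let us look at the motion across the saddle point, which carries a single imaginary frequency of 427i cm-1. Of the stretching of the three forming and breaking bonds in the imaginary mode, N1-C9 makes up 83%.

What do the two partners offer each other in orbital terms? Taken alone, they present the HOMO of partner A at -6.2 eV at B3LYP-D3(BJ)/def2-SVP and the LUMO of partner B at -0.9 eV at B3LYP-D3(BJ)/def2-SVP. The other pairing rests on the HOMO of partner B at -6.4 eV at B3LYP-D3(BJ)/def2-SVP and the LUMO of partner A at 1.0 eV at B3LYP-D3(BJ)/def2-SVP. The gap from the HOMO of partner B to the LUMO of partner A at B3LYP-D3(BJ)/def2-SVP, 7.4 eV, is larger than the gap from the HOMO of partner A to the LUMO of partner B at B3LYP-D3(BJ)/def2-SVP, 5.3 eV. Now the charge on each partner at the saddle point. Partner A has taken up 0.10 e of charge at the transition state, and partner B has given up 0.10 e of charge at the transition state.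

Now the energies. For the step as a whole, the computed value is a 1.6 kcal/mol reaction energy in electronic energy between the minima at the two ends of the path at ωB97M-V/def2-TZVP//B3LYP-D3(BJ)/def2-SVP in the gas phase. We can split the climb into the cost of deforming each partner and the interaction between them. The 57.9 kcal/mol of electronic energy to distort partner A, the 32.3 kcal/mol of electronic energy to distort partner B and the electronic interaction energy of -33.9 kcal/mol between them add up to the barrier of 56.3 kcal/mol in electronic energy above the separated molecules at B3LYP-D3(BJ)/def2-SVP in the gas phase. Counted from the complex, the climb comes out as a barrier of 62.2 kcal/mol in electronic energy above the complex of the two partners at ωB97M-V/def2-TZVP//B3LYP-D3(BJ)/def2-SVP in the gas phase. The blind forecast of 42.0 kcal/mol for the barrier in electronic energy above the complex of the two partners at ωB97M-V/def2-TZVP//B3LYP-D3(BJ)/def2-SVP in the gas phase was 20.2 kcal/mol too low.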